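The reactant `COc1ccc(/[CH:1]=[CH:9]/[CH2:7][O:3][C:4]#[N:6])cc1` carries three groups along one chain. A benzene ring with a methoxy group in the para position is bonded to the alkene carbon C1. C1 is doubly bonded to C9, and C9 is bonded to the methylene carbon C7. C7 bears the oxygen O3 of a cyanate group, in which O3 is singly bonded to C4 and C4 is triply bonded to the terminal nitrogen N6. In the product `[CH2:7]=[CH:9][C@H:1]([N:6]=[C:4]=[O:3])c1ccc(OC)cc1` the nitrogen sits on the benzylic carbon, the heteroatom group is drawn as an isocyanate, and the alkene has moved to the chain end. Reading the two drawings against each other gives the bookkeeping. N6-C1 forms. O3-C7 breaks. C4-O3 rises to a double bond, and C7-C9 rises to a double bond as well. C9-C1 drops to a single bond, and C4-N6 drops to a double bond. The reacting atoms O3, C4, N6, C1, C9 and C7 form a ring of six atoms at the transition state.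

From the structures one would expect a single saddle point between reactant and product, with no intermediate on the way. The forecaster reasoned that the aryl group with its methoxy substituent should support positive character at the benzylic carbon. It reasoned that the cyanate oxygen should tolerate negative character, since it is attached to the cyano carbon. The forecaster concluded that the carbon-oxygen bond would stretch before the new nitrogen-carbon bond had formed. The same charge separation and the aryl group were expected to keep the barrier moderate. In overall geometry the saddle point was expected to lie midway between reactant and product.

Following the path calls for two conventions. For the energies, the level is B3LYP-D3(BJ)/def2-SVP in the gas phase and the energies are given in electronic energy, unless something else is named; a barrier is counted from the minimum at the reactant end of the path. For the bonding, charges are IAO charges and bond orders are Wiberg bond orders in the IAO basis.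

The place to look at the start of the bond-changing stretch is the pair of ring-closing contacts, the old one at the methylene carbon and the new one at the benzylic carbon: at 3% of the stretch of the path in which the bonds change the electronic energy at B3LYP-D3(BJ)/def2-SVP in the gas phase is 6.1 kcal/mol above the minimum at the reactant end of the path, with N6-C1 at 2.81 Å (bond order 0.02), O3-C7 at 1.61 Å (0.72). Where does the top of the path lie? According to the calculation, the transition state lies at 30% of the stretch of the path in which the bonds change. The climb to it comes out as an 11.8 kcal/mol barrier in electronic energy above the minimum at the reactant end of the path at B3LYP-D3(BJ)/def2-SVP in the gas phase. A single-point energy on the same geometries gives a 16.9 kcal/mol barrier in electronic energy above the minimum at the reactant end of the path at ωB97M-V/def2-TZVP//B3LYP-D3(BJ)/def2-SVP in the gas phase. On the height of the climb, the blind forecast of 19.0 kcal/mol for the barrier in electronic energy above the minimum at the reactant end of the path at B3LYP-D3(BJ)/def2-SVP in the gas phase lies 7.2 kcal/mol over the calculated value. As for the location of the saddle point, the blind forecast that the transition state would be central does not hold: judged by how far the bond changes have come, the transition state is early.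

Beyond the saddle point the same two contacts remain the thing to watch, now toward the product end of the stretch: at 76% of the stretch of the path in which the bonds change the electronic energy at B3LYP-D3(BJ)/def2-SVP in the gas phase is 1.0 kcal/mol above the minimum at the reactant end of the path, with N6-C1 at 1.87 Å (bond order 0.60), O3-C7 at 2.69 Å (0.04). Do the two bonds change as a pair or in sequence? In the calculation O3-C7 is half changed at 21% of the stretch of the path in which the bonds change, and N6-C1 is half changed at 68% of that stretch. Turning to the sequence: the blind forecast that O3-C7 would change before N6-C1 along the path holds: along the path O3-C7 changes before N6-C1. The forecast that the path would run in one stage holds: the path runs in one stage.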